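From `C/[N:7]=[N+:8](\C)[N-:2]C.C[CH:5]=[CH2:4]>>C[N:7]1[N:8](C)[N:2](C)[C@H:5](C)[CH2:4]1`, two bonds have to be made, N7-C4 and N2-C5, while N7-N8 drops to a single bond and C4-C5 drops to a single bond. The step drawn here, read from left to right, is a 1,3-dipolar cycloaddition of an azimine to an alkene. On the left stands the azimine, an open chain of three nitrogens, N7, N8 and N2, each carrying one methyl group. N7 is doubly bonded to N8, N8 has the formal positive charge, and N2 has the formal negative charge. Its partner is propene, with a methyl group and one hydrogen on C5 and a methylene end at C4. On the right stands one neutral molecule, a five-membered ring of N7, N8, N2, C5 and C4. This ring has no double bond and no formal charge. C5, with its methyl group and one hydrogen, is a stereocentre in the product, with one configuration drawn.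

By reaction energy is meant the difference between the separate, relaxed molecules of the two sides; the geometries come from B3LYP-D3(BJ)/def2-SVP and stay the same at both levels; the energies are electronic, in the gas phase. For this step the calculation gives a reaction energy of -21.1 kcal/mol at B3LYP/def2-SVP and of -28.8 kcal/mol at B3LYP-D3(BJ)/def2-SVP; that is a shift of -7.7 kcal/mol. Over 232 counted steps of this class, the same change of level shifts the reaction energy by -9.4 kcal/mol in the median, by -10.9 kcal/mol to -7.8 kcal/mol in eight of ten; among those counted, this step lies over that span. With a further step of this class in hand, take 9.4 kcal/mol off its reaction energy at B3LYP/def2-SVP to estimate the one at B3LYP-D3(BJ)/def2-SVP, usually to within 1.6 kcal/mol (how far that span reaches from its median); such a margin covers the move from one level to the other and says nothing of the error left at the second. For this step the rule yields -21.1 kcal/mol less 9.4 kcal/mol, that is -30.5 kcal/mol; the value computed at B3LYP-D3(BJ)/def2-SVP is -28.8 kcal/mol; the two values lie 1.7 kcal/mol apart, outside the margin.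

How often such an estimate holds was counted on some computed cases of the class; for further cases it may hold less often.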